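Of the bonds in `FC(F)[C:5]1=[CH:7][C@@H:9](c2ccccc2)[N:8]=[N:3][CH2:1]1>>FC(F)[C:5](/[CH:7]=[CH:9]/c1ccccc1)=[CH2:1].[N:8]#[N:3]`, C9-N8 and C1-N3 are the two that have to break; what has to be made is multiple bonding between atoms already joined, at N3-N8, C9-C7 and C5-C1. The step drawn here, read from left to right, is a retro-Diels-Alder loss of dinitrogen from a 3,6-dihydropyridazine to a diene.

What does the reactant look like? It is a six-membered ring, read round as C1, C5, C7, C9, N8 and N3. The ring holds two double bonds, one between C7 and C5 and one between N3 and N8. The two nitrogens therefore sit side by side in the ring, each held to one carbon by a single bond: N3 to C1 and N8 to C9.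

What sits at the reacting atoms? C1 is a methylene carbon with two hydrogens, placed between N3 and C5. C5 carries the difluoromethyl group and has no hydrogen. C7 carries one hydrogen. C9 carries the phenyl group and one hydrogen, and it is the one stereocentre of the ring. N3 and N8 bear no substituent.

What becomes of the nitrogens? C9-N8 and C1-N3 break, the ring opens at both places, and N3-N8 rises to a triple bond in the free dinitrogen molecule.

What is new in the carbon product? In the open-chain diene `[CH2:1]=[C:5](/[CH:7]=[CH:9]/c1ccccc1)C(F)F`, C9-C7 and C5-C1 are double bonds, and C7-C5 drops to a single bond between them. C1 is now a methylene end, and C5 keeps the difluoromethyl group. The phenyl group on C9 and the carbon C5 stand trans across C9-C7, and the stereocentre is gone.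

The geometries come from B3LYP-D3(BJ)/def2-SVP; the barriers, electronic energies in the gas phase, count from the reactant at its lowest located minimum. This step's barrier reads 6.1 kcal/mol at B3LYP-D3(BJ)/def2-SVP and 10.5 kcal/mol at ωB97M-V/def2-TZVP, a move by +4.4 kcal/mol. Its class, 326 steps computed alike, has a median of +3.3 kcal/mol for that change, with eight of ten from +2.5 kcal/mol to +4.4 kcal/mol: this step lies at the upper edge of that span. For a next step of this class computed alike: add the class's median to the barrier at B3LYP-D3(BJ)/def2-SVP and allow for 1.1 kcal/mol: so near the sum came to the barrier at ωB97M-V/def2-TZVP in eight of ten or more of these steps. Tried on this step: 9.4 kcal/mol expected, 10.5 kcal/mol found at ωB97M-V/def2-TZVP: off by 1.1 kcal/mol, inside the allowance.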